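Picture what the forecaster had on the desk: two drawn molecules, the product, the list of bonds that change, and the method to be used. What was missing? Every number of the calculation. Let us begin where it began, with the structures.

First the names: partner A is `[O-:2][N+:8]#[C:1]Br`, which bears C1, O2 and N8, and partner B is `CC(=O)/[CH:9]=[CH:5]/C(F)(F)F`, which bears C5 and C9. In partner A a bromine sits on C1, and C1, N8 and O2 stand in a row, with a formal positive charge on N8 and a formal negative one on O2. In partner B the double bond C5-C9 carries a trifluoromethyl group on C5 and an acetyl group on C9. The product is `CC(=O)[C@@H:9]1[O:2][N:8]=[C:1](Br)[C@H:5]1C(F)(F)F`, a ring of five atoms. Which bonds make it? C1-C5 forms and O2-C9 forms, while C5-C9 drops to a single bond and C1-N8 drops to a double bond.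

How did the reasoning run from there? The forecaster mistakenly reasoned that the carbon end of partner A is the more nucleophilic terminus and has the larger lobe in the frontier orbital, though in a nitrile oxide the nucleophilic end, with the larger HOMO lobe, is the oxygen. It therefore expected the carbon-carbon contact to be the shorter of the two at the saddle point. The forecaster thought that the acetyl group and the trifluoromethyl group both pull density from the double bond, so that the polarisation would be balanced. The difference between the two contacts should then be moderate. On the barrier, the forecaster argued that two withdrawing groups and the conjugating s-cis arrangement should keep it on the lower side of the usual range. The forecaster pictured both new bonds as still well stretched against the product, and it guessed an early transition state.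

Now to the calculation, one thing after the other. What does the path look like? In the calculation, the path has a single stage, and the reacting atoms form a ring of five atoms at the saddle point, with the carbonyl of the acetyl group s-cis to the double bond C5-C9.

Start with the carbon-carbon contact. The optimised saddle point has C1-C5 at 2.24 Å at the transition state, and this bond ends with C1-C5 at 1.51 Å at the product end of the path. For this length, the blind forecast of 2.20 Å for C1-C5 at the transition state came out 0.04 Å too short, which counts as a hit.

And the oxygen end? There the structure shows O2-C9 at 2.35 Å, against O2-C9 at 1.44 Å at the product end of the path. The blind forecast of 2.40 Å for O2-C9 at the transition state came out 0.05 Å too long, which counts as a hit.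

Lengths are one way to look at a bond; bond orders are another. A word on the terms you will hear: the bond orders are of Wiberg's kind, in the IAO basis and the charges are IAO charges, at B3LYP-D3(BJ)/def2-SVP. How far have the two new bonds come? By this count, C1-C5 has covered 27% of the way to its product bond order at the transition state, and O2-C9 has covered 20% of the way to its product bond order. You can also put the pair into one figure: the two forming bonds have made 24% of their change in bond order on average. On where the saddle point lies along the path, the blind forecast that the transition state would be early holds: the saddle point is early.

You may ask what the two partners pay to reach this geometry and what they get back. Before any energy, the convention: energies are given in electronic energy with zero-point energy at ωB97M-V/def2-TZVP//B3LYP-D3(BJ)/def2-SVP in the gas phase, unless something else is named, and a barrier is counted from the separated molecules. The split at the geometry's own method goes like this: the 13.5 kcal/mol of electronic energy to distort partner A, the 4.6 kcal/mol of electronic energy to distort partner B and the electronic interaction energy of -17.0 kcal/mol between them add up to the barrier of 1.1 kcal/mol in electronic energy above the separated molecules at B3LYP-D3(BJ)/def2-SVP in the gas phase.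

What remains is the height of the climb at the method the forecaster was asked about. The computed result is a 6.8 kcal/mol barrier in electronic energy with zero-point energy above the separated molecules at ωB97M-V/def2-TZVP//B3LYP-D3(BJ)/def2-SVP in the gas phase. Set against that, the blind forecast of 9.5 kcal/mol for the barrier in electronic energy with zero-point energy above the separated molecules at ωB97M-V/def2-TZVP//B3LYP-D3(BJ)/def2-SVP in the gas phase came out 2.7 kcal/mol too high.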